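`C[SiH2:2][CH2:1]/[CH:6]=[CH:7]/c1ccc(F)cc1`

Take a look at the drawing with me. Si2 carries a methyl group and two hydrogens, and its remaining bond goes to the methylene carbon C1. C1 stands next to C6, and C6 is double-bonded to C7. C7 holds one hydrogen and a phenyl ring with a fluorine para to the chain. You are looking at a three-carbon chain with silicon on one end and the fluorophenyl ring on the other.

Here is the reaction as drawn, with the labels you will need: `C[SiH2:2][CH2:1]/[CH:6]=[CH:7]/c1ccc(F)cc1>>C[SiH2:2][C@H:7](c1ccc(F)cc1)[CH:6]=[CH2:1]`. The step drawn here, read from left to right, is a 1,3-silyl shift of an allylsilane.

Now read the right-hand side against the left. In the reactant, silicon stands on C1 and the double bond lies next to the ring. In the product, Si2 stands on C7, the carbon that holds the ring, and the double bond lies at the other end of the chain, with C1 as a terminal methylene. So you can name the changes yourself. Si2-C7 is a new bond, and Si2-C1 breaks. C1-C6 rises to a double bond, and C6-C7 drops to a single bond. The methyl group, the hydrogens on silicon and the fluorophenyl ring are drawn alike on both sides.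

Two matters stay open for you: the place of the transition state, and the order in which Si2-C7 and Si2-C1 change. To follow them, you need a convention. What follows is electronic energy at B3LYP-D3(BJ)/def2-SVP in the gas phase wherever nothing else is named, with each barrier counted from the minimum at the reactant end of the path. Also, by bond order is meant the Wiberg bond order in the IAO basis.

Keep your eye on Si2, C1 and C7 as we walk along the path. At 3% of the stretch of the path in which the bonds change the electronic energy at B3LYP-D3(BJ)/def2-SVP in the gas phase is 23.4 kcal/mol above the minimum at the reactant end of the path, with Si2-C7 at 2.82 Å (bond order 0.03), Si2-C1 at 1.94 Å (0.79).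

Now come back to Si2-C7 and Si2-C1 at a second point. At 50% of that stretch the energy is 46.9 kcal/mol, with Si2-C7 at 2.40 Å (bond order 0.20), Si2-C1 at 2.39 Å (0.25).

At 50% of that stretch the path is not yet at its end: the energy there lies 41.1 kcal/mol above the minimum at the product end of the path. For the step as drawn, the calculation gives a 5.8 kcal/mol reaction energy in electronic energy between the minima at the two ends of the path at B3LYP-D3(BJ)/def2-SVP in the gas phase.

Where, then, does the transition state lie? The transition state lies at 54% of the stretch of the path in which the bonds change.

How high does it stand? In the calculation, the step has a barrier in electronic energy above the minimum at the reactant end of the path at B3LYP-D3(BJ)/def2-SVP in the gas phase that comes to 47.1 kcal/mol. Right beside it stands a barrier in electronic energy above the minimum at the reactant end of the path at ωB97M-V/def2-TZVP//B3LYP-D3(BJ)/def2-SVP in the gas phase that comes to 46.5 kcal/mol.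

The path runs in one stage.

Do Si2-C1 and Si2-C7 change together, or one after the other? Along the path Si2-C1 changes before Si2-C7.

Can you put a place on each of the two bonds? Si2-C1 reaches half of its change at 35% of the stretch of the path in which the bonds change, and Si2-C7 reaches half of its change at 68% of that stretch.

And at the transition state itself, which of the two has come further? Si2-C1 is further along than Si2-C7 at the transition state.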